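A: On seeing `c1(O)c(cc([C@@H](C(=O)c2[cH:9][cH:4][c:3](O)c(OC)c2)CO)cc1OC)OC.[CH3:1]>>C1(C(=O)[C@@H](CO)c2cc(c(O)c(OC)c2)OC)[CH:9][C@H:4]([CH3:1])[C:3](O)=C(C=1)OC`, the forecaster thought of the aromatic character that the ring would give up at C4. The change drawn is an addition of a small carbon radical to a carbon of a six-membered aromatic ring.

B: What should that loss cost?

A: The forecaster reasoned that the new sigma bond would repay the loss only in part at the transition state. It reasoned from methyl addition to plain benzene and expected this ring to do somewhat better.

B: On what grounds?

A: The forecaster thought the acyl group would make the ring poorer in electrons. It reasoned that a slightly nucleophilic methyl radical should gain a small polar benefit from that. The hydroxyl group on C3 should stabilise the adduct a little, with an oxygen lone pair next to spin density; the forecaster also counted on the methoxy group to add further donation, probably mistakenly, since that group sits meta to C4, on a carbon with little spin density.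

B: What about the approach to C4?

A: The forecaster judged hindrance at C4 negligible, with only a hydrogen there and a small hydroxyl group beside it. It also expected the large remote substituents to offer some dispersion attraction to the approaching radical.

B: Where did all that leave the forecast?

A: It expected a barrier a little below that of benzene. It also expected an early transition state, with C4-C1 long beside the final single bond.

B: What lies behind the computed values?

A: The neural network potential OrbMol v2 supplied both geometries and energies. Numbers mean gas-phase electronic energy, counted from the separate molecules.

B: How high is the climb?

A: The computation gives a 9.4 kcal/mol barrier. The blind forecast of 6.5 kcal/mol for the barrier lay 2.9 kcal/mol too low. The path was followed from a single starting conformer.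

B: And the energy of the step as a whole?

A: The step comes with a reaction energy of -15.2 kcal/mol between the isolated, relaxed molecules of the two sides.

B: What of the two ring bonds around the attacked carbon?

A: The optimised structures have C9-C4 of length 1.39 Å at the path's start and C4-C3 at 1.38 Å at the path's start. Next come C9-C4 at 1.41 Å at the saddle and C4-C3 at 1.41 Å at the saddle point. The other side has C9-C4 measuring 1.50 Å in the path's last minimum and C4-C3 at 1.49 Å in the path's last minimum.

B: And the bond that forms?

A: The geometries show a C4-C1 length of 1.54 Å at the product end of the path and C4-C1 at 2.16 Å at the saddle. The forecast of 2.29 Å for C4-C1 ended up 0.13 Å too long. The potential aims to copy ωB97M-V with def2-TZVPD. A shift fitted to DFT on like steps raised the energy of the separated reactants by four tenths of a kcal/mol.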